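In `C1CC1[C:5]#[N+:6][O-:9].CN(C)[C:1]#[C:7]C>>CN(C)[c:1]1[c:5](C2CC2)[n:6][o:9][c:7]1C`, C5 carries a cyclopropyl group and is triply bonded to N6, which bears a formal positive charge and is joined to O9, with its formal negative charge. Across the alkyne, C1 bears a dimethylamino group and C7 a methyl group. As drawn, from left to right, this step is a 1,3-dipolar cycloaddition of a nitrile oxide to an alkyne. Two bonds form, C5-C1 and O9-C7, and the reacting atoms form a ring of five atoms at the transition state. How high is the barrier on the way to the product, and what does that one number stand for? How far does it move with the kind of energy, with the level of theory, with the medium?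

The level is ωB97M-V/def2-TZVP//B3LYP-D3(BJ)/def2-SVP in the gas phase, the energies are given in electronic energy and a barrier is counted from the complex of the two partners, unless something else is named. For the bare saddle point the calculation gives a barrier that comes to 26.1 kcal/mol in electronic energy above the complex of the two partners at ωB97M-V/def2-TZVP//B3LYP-D3(BJ)/def2-SVP in the gas phase. Zero-point energy comes in next, with a barrier that comes to 26.0 kcal/mol in electronic energy with zero-point energy above the complex of the two partners at ωB97M-V/def2-TZVP//B3LYP-D3(BJ)/def2-SVP in the gas phase. The enthalpy of activation is the enthalpy difference between the transition state and its starting point, which is the electronic energy difference corrected for zero-point and thermal contributions. For this quantity the calculation arrives at a barrier that comes to 25.0 kcal/mol in enthalpy above the complex of the two partners at ωB97M-V/def2-TZVP//B3LYP-D3(BJ)/def2-SVP in the gas phase. The harmonic treatment then yields a barrier that comes to 28.8 kcal/mol in free energy (harmonic, 1 atm) above the complex of the two partners at ωB97M-V/def2-TZVP//B3LYP-D3(BJ)/def2-SVP in the gas phase. A separate treatment of the low modes yields a barrier that comes to 27.6 kcal/mol in free energy (low modes after Grimme, 1 atm) above the complex of the two partners at ωB97M-V/def2-TZVP//B3LYP-D3(BJ)/def2-SVP in the gas phase. The molar standard state remains as a choice, and the harmonic treatment there comes with a barrier that comes to 28.8 kcal/mol in free energy (harmonic, 1 M) above the complex of the two partners at ωB97M-V/def2-TZVP//B3LYP-D3(BJ)/def2-SVP in the gas phase. The treatment of low modes in that standard state comes with a barrier that comes to 27.6 kcal/mol in free energy (low modes after Grimme, 1 M) above the complex of the two partners at ωB97M-V/def2-TZVP//B3LYP-D3(BJ)/def2-SVP in the gas phase.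

What happens when the geometries stay as they are and only the method of the energy changes? The barrier in electronic energy above the complex of the two partners in the gas phase, always with the saddle point and the minima on both sides as optimised at B3LYP-D3(BJ)/def2-SVP, comes to 23.3 kcal/mol at B3LYP-D3(BJ)/def2-SVP, 21.2 kcal/mol at B3LYP-D3(BJ)/6-31G(d), 29.5 kcal/mol at M06-2X/def2-TZVP, 27.4 kcal/mol at ωB97X-D/6-311+G(d,p) and 26.1 kcal/mol at ωB97M-V/def2-TZVP. Each of these values can also be read as a shift. First, with B3LYP-D3(BJ)/def2-SVP as the reference, B3LYP-D3(BJ)/6-31G(d)//B3LYP-D3(BJ)/def2-SVP gives a barrier, counted from the complex of the two partners, that is 2.1 kcal/mol lower, in electronic energy in the gas phase. Next, with B3LYP-D3(BJ)/def2-SVP as the reference, ωB97X-D/6-311+G(d,p)//B3LYP-D3(BJ)/def2-SVP gives a barrier, counted from the complex of the two partners, that is 4.1 kcal/mol higher, in electronic energy in the gas phase. Likewise, with B3LYP-D3(BJ)/def2-SVP as the reference, M06-2X/def2-TZVP//B3LYP-D3(BJ)/def2-SVP gives a barrier, counted from the complex of the two partners, that is 6.2 kcal/mol higher, in electronic energy in the gas phase.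

The surrounding medium is the last variation, and two solvents appear, each with two continuum models. For the first solvent, at B3LYP-D3(BJ)/def2-SVP, in electronic energy, a conductor-like polarizable continuum model of acetonitrile in place of the gas phase raises the barrier, counted from the complex of the two partners, by 1.4 kcal/mol. With its second model, at B3LYP-D3(BJ)/def2-SVP, in electronic energy, the SMD (solvation model based on density) continuum model of acetonitrile in place of the gas phase raises the barrier, counted from the complex of the two partners, by 1.5 kcal/mol. For the other solvent, at B3LYP-D3(BJ)/def2-SVP, in electronic energy, a conductor-like polarizable continuum model of toluene in place of the gas phase moves the barrier, counted from the complex of the two partners, by 0.7 kcal/mol: the two values count as about the same. With its second model, at B3LYP-D3(BJ)/def2-SVP, in electronic energy, the SMD (solvation model based on density) continuum model of toluene in place of the gas phase raises the barrier, counted from the complex of the two partners, by 1.2 kcal/mol.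

Beyond the saddle point, the path runs on to the ring drawn on the right. The step has a reaction energy that comes to -73.4 kcal/mol in electronic energy between the minima at the two ends of the path at B3LYP-D3(BJ)/def2-SVP in the gas phase. The path shows a reaction energy that comes to -79.8 kcal/mol in electronic energy between the minima at the two ends of the path at ωB97M-V/def2-TZVP//B3LYP-D3(BJ)/def2-SVP in the gas phase.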